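The forecaster saw the structures, the bonds that change, the level, the medium and what was asked. It saw no number of the calculation. The reaction as drawn is `c1ccc([C:4]#[N+:1][CH2-:9])cc1.CC(C)[C:2]#[CH:6]>>CC(C)[C:2]1=[CH:6][CH2:9][N:1]=[C:4]1c1ccccc1`. The step drawn here, read from left to right, is a 1,3-dipolar cycloaddition of a nitrile ylide to an alkyne. Partner A is `[CH2-:9][N+:1]#[C:4]c1ccccc1`, which bears N1, C4 and C9, and partner B is `[CH:6]#[C:2]C(C)C`, which bears C2 and C6.

What can be read off the drawing? In partner A the methylene carbon C9 carries the formal negative charge, N1 carries the formal positive charge, and C4 bears the phenyl group. In partner B the isopropyl group stands on C2, and C6 is the terminal carbon. Two bonds form, C4-C2 and C9-C6. The product holds a five-membered ring with one nitrogen. In that ring C4 is bonded to N1, C2 and the phenyl group, and C9 is bonded to N1 and C6. The drawing has a double bond between C2 and C6 and another between N1 and C4.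

How high should the barrier be? The forecaster reasoned that a nitrile ylide would be a strongly nucleophilic dipole, with its frontier orbital concentrated on C9, a placement that is probably mistaken, since the highest occupied orbital of such an ylide is usually taken to be largest on the nitrile carbon, C4. It reasoned that the alkyne would be electron-rich, with only an isopropyl group on C2. It concluded that the electronic match would be moderate. The barrier should then stand above that of an activated dipolarophile. The forecaster thought the reactive dipole and the small alkyne would still keep the climb within reach.

What should the two forming bonds look like at the saddle point? The forecaster pictured C9 reaching toward the terminal carbon C6. It expected C9-C6 to be the shorter contact of the two. It expected C4-C2 to stay the longer one. In line with its probably mistaken picture of the frontier orbital, it reasoned that C4 would be the less reactive end of the dipole. It reasoned that the branched isopropyl group on C2 would discourage close approach. It thought the phenyl group on C4 would spread the charge of the dipole and reduce the urgency of that end to bond.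

Where along the path should the saddle point fall? The forecaster concluded that it would fall early. It argued that the ring closure would release energy and that both forming bonds would still be long at that point. It assumed that the dipole would be only slightly bent.

What lies between the two ends of the step? Here the level is ωB97M-V/def2-TZVP//B3LYP-D3(BJ)/def2-SVP in the gas phase, energies are told in electronic energy and a barrier is measured from the separated molecules, save where something else is named. Between the two sides the calculation finds a reaction energy that comes to -94.0 kcal/mol between the separate, relaxed molecules of the two sides, in electronic energy at ωB97M-V/def2-TZVP//B3LYP-D3(BJ)/def2-SVP in the gas phase.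

What does it cost to bring the partners to the saddle point? The 10.2 kcal/mol of electronic energy to distort partner A, the 7.4 kcal/mol of electronic energy to distort partner B and the electronic interaction energy of -11.8 kcal/mol between them add up to the barrier of 5.8 kcal/mol in electronic energy above the separated molecules at B3LYP-D3(BJ)/def2-SVP in the gas phase. Set side by side, the electronic distortion energy of partner B at B3LYP-D3(BJ)/def2-SVP in the gas phase, 7.4 kcal/mol, is smaller than that of partner A, 10.2 kcal/mol.

How does a continuum of solvent touch that figure? Going from the gas phase to the SMD (solvation model based on density) continuum model of acetonitrile at B3LYP-D3(BJ)/def2-SVP, in electronic energy, raises the barrier, counted from the separated molecules, by 2.0 kcal/mol. For toluene, going from the gas phase to the SMD (solvation model based on density) continuum model of toluene at B3LYP-D3(BJ)/def2-SVP, in electronic energy, raises the barrier, counted from the separated molecules, by 1.7 kcal/mol.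

How high is the barrier across the methods? With the saddle point and the minima on both sides kept as optimised at B3LYP-D3(BJ)/def2-SVP, the barrier in electronic energy above the separated molecules in the gas phase comes to 5.8 kcal/mol at B3LYP-D3(BJ)/def2-SVP, 4.1 kcal/mol at B3LYP-D3(BJ)/6-31G(d), 9.3 kcal/mol at M06-2X/def2-TZVP, 5.0 kcal/mol at PBE0-D3(BJ)/def2-SVP and 8.5 kcal/mol at ωB97M-V/def2-TZVP. The blind forecast of 12.0 kcal/mol for the barrier in electronic energy above the separated molecules at ωB97M-V/def2-TZVP//B3LYP-D3(BJ)/def2-SVP in the gas phase turned out 3.5 kcal/mol too high.

How far apart do the reacting carbons stand at the saddle point? The optimised structure has C4-C2 at 2.50 Å at the transition state. The forecast of 2.75 Å for C4-C2 turned out 0.25 Å too long. For the other new bond, the same structure has C9-C6 at 2.43 Å. The forecast of 2.25 Å for C9-C6 turned out 0.18 Å too short. The ring closes with C4-C2 at 1.50 Å at the product end of the path and C9-C6 at 1.50 Å.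

What moves at the saddle point? The structure has a single imaginary frequency of 359i cm-1. C4-C2 makes up 25% of the stretching of the two forming bonds in the imaginary mode, and C9-C6 makes up 75% of the stretching of the two forming bonds in the imaginary mode.

Does charge pass between the partners? The charges are IAO charges and the bond orders are of Wiberg's kind, in the IAO basis, at B3LYP-D3(BJ)/def2-SVP. In the calculation, partner A has given up 0.09 e of charge at the transition state, and partner B has taken up 0.09 e of charge at the transition state.

How far have the bonds come? Along the path the bonds change in one stage. The saddle point has C4-C2 with a bond order of 0.20 at the transition state and C9-C6 with a bond order of 0.22. The neighbouring bonds come with C2-C6 with a bond order of 2.64 and C9-N1 with a bond order of 1.48. The two forming bonds have made 20% of their change in bond order on average. The blind forecast that the transition state would be early holds: the saddle point is early.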